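`[CH:1]#[N+:6][NH-:5].c1coc([C:2]#[N:4])n1`

Five atoms make up the ring in which the bonds change, C1, N6 and N5 from one molecule and C2 and N4 from the other, in `[CH:1]#[N+:6][NH-:5].c1coc([C:2]#[N:4])n1>>c1coc(-[c:2]2[nH:5][n:6][cH:1][n:4]2)n1`. One molecule is an open chain of three heavy atoms: C1 bears one hydrogen and is joined by a triple bond to N6, which carries the positive charge, and N6 is joined by a single bond to N5, which carries the negative charge and one hydrogen. The other molecule is an oxazole ring with a cyano group on the ring carbon between its oxygen and its nitrogen; C2 is the cyano carbon, N4 is the cyano nitrogen, and the oxazole ring stands directly on C2. The new bond C1-N4 forms between the carbon end of the chain and the cyano nitrogen, and the new bond N5-C2 forms between the nitrogen end of the chain and the cyano carbon. C1-N6 and N4-C2, triple bonds in the reactants, are drawn as ring bonds in the product. The product contains a new five-membered ring of three nitrogens and two carbons. In it C2 bears the oxazole ring, C1 and N5 each bear one hydrogen, and the formal charges are gone.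

We have computed 55 reactions of this reaction's class ourselves and counted them into a card (the numbers of one class's reactions, counted together); as drawn, each of them is a 1,3-dipolar cycloaddition of a nitrile imine to a nitrile; all of them pair a nitrile imine with a nitrile whose cyano group stands on a saturated carbon or an aromatic ring, a cyanoformate ester, a carbamoyl cyanide, a sulfonyl cyanide, or an N,N-disubstituted cyanamide. The level is ωB97M-V/def2-TZVP//B3LYP-D3(BJ)/def2-SVP in the gas phase, the energies are electronic, and a barrier counts from the separated molecules. With 5.7 kcal/mol as their median, eight of ten of the card's barriers fall between 2.1 kcal/mol and 8.5 kcal/mol. For a member left out, the estimate by the others' median lies 2.3 kcal/mol from its calculated barrier on the mean; it comes within two kcal/mol for 47% of the members. The card's estimate for this reaction, made without it, comes to 5.6 kcal/mol. Computed for this reaction itself, the barrier is 6.7 kcal/mol. Among the card's barriers this one lies inside the span that holds eight of ten. Estimate and calculation lie 1.1 kcal/mol apart, the estimate too low; on the mean the card errs by 2.3 kcal/mol, so this miss is the smaller. At the saddle point, C1-N4: between 1.96 Å and 2.38 Å in eight of ten of the card's reactions, 2.11 Å by the card's estimate, 2.33 Å in the calculation; N5-C2: between 2.14 Å and 2.70 Å in eight of ten of the card's reactions, 2.34 Å by the card's estimate, 2.14 Å in the calculation. Of the two forming bonds the estimate makes N5-C2 the longer; in the calculation it is C1-N4: the wrong way round.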